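`COC(=O)Oc1ccc[n:1]c1.C[C:6](=[O:5])[O:3][OH:9]`

Study notes, pyridine step. Start with what sits on the reacting atoms. N1 is the ring nitrogen, with a ring carbon on each side and no hydrogen on it. One of those neighbours carries a hydrogen and leads to the ring carbon that bears the oxygen of the carbonate group, whose far end is a methoxy group. On the other partner O9 is the terminal oxygen: it holds H9 and is joined to O3. O3 sits on C6, and C6 also carries O5 through a double bond, plus a methyl group.

The step as drawn: `COC(=O)Oc1ccc[n:1]c1.C[C:6](=[O:5])[O:3][OH:9]>>COC(=O)Oc1ccc[n+:1]([O-:9])c1.C[C:6]([OH:5])=[O:3]`.

As drawn, from left to right, this step is an oxidation of a pyridine at nitrogen to its N-oxide by a peracid.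

Reading the two sides, N1-O9 forms and H9-O5 forms, while O9-H9 breaks and O9-O3 breaks. In the drawing C6-O5 drops to a single bond and O3-C6 rises to a double bond.

What would one expect from these structures alone? The forecaster pictured the lone pair of N1 attacking O9 along the line of O9-O3. The forecaster reasoned that the carbonate group would lower the lone pair energy of N1 and make the ring a slightly poorer nucleophile than a bare pyridine. It reasoned that the methyl group would leave the peracid a moderate oxidant. The forecaster judged that pyridines would still be good nucleophiles toward peracids, and it inferred its barrier from these points. The forecaster reasoned that the attack of N1 and the cleavage of O9-O3 would drive the step and that H9 would hop late in one motion. It expected O9-H9 to change before H9-O5. The forecaster expected a central transition state and a smooth descent in one stage.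

Now the calculation. Unless something else is named, barriers are counted from the complex of the two partners and given in electronic energy, in the gas phase, at B3LYP-D3(BJ)/def2-SVP. In these notes, by bond order is meant the Wiberg bond order in the IAO basis, by charge the IAO charge.

Where does the transition state lie? The transition state lies at 48% of the stretch of the path in which the bonds change.

Look at N1, O9, O3 and H9 there: 48% into the stretch of the path in which the bonds change, the electronic energy at B3LYP-D3(BJ)/def2-SVP in the gas phase stands at 26.6 kcal/mol above the complex of the two partners; N1-O9 is 1.80 Å long (bond order 0.50), H9-O5 is 1.57 Å long (0.18), O9-H9 is 1.02 Å long (0.68), O9-O3 is 1.90 Å long (0.44).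

The calculation offers two heights for this point, first a barrier that comes to 32.1 kcal/mol above the complex of the two partners, in electronic energy at ωB97M-V/def2-TZVP//B3LYP-D3(BJ)/def2-SVP in the gas phase. Second comes a barrier that comes to 26.6 kcal/mol above the complex of the two partners, in electronic energy at B3LYP-D3(BJ)/def2-SVP in the gas phase. The blind forecast of 17.0 kcal/mol for the barrier in electronic energy above the complex of the two partners at B3LYP-D3(BJ)/def2-SVP in the gas phase was 9.6 kcal/mol too low.

Then how far the four bonds have come there. The blind forecast that the transition state would be central does not hold: at the transition state the four forming and breaking bonds stand, on average, at 31% of their change in bond order; under 40% counts as early and over 60% as late, so it is early; the per cent of the stretch measures something else, the place on the way.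

Do the bonds change together or one after the other? Along the path O9-O3 changes before O9-H9. O9-O3 has made half of its change by 43% of the stretch of the path in which the bonds change, and O9-H9 has made half of its change by 87% of that stretch.

As for the two bonds at H9, the blind forecast that O9-H9 would change before H9-O5 along the path stays open: the calculation does not settle it.

Next look at H9 and O5: 72% into the stretch of the path in which the bonds change, the electronic energy at B3LYP-D3(BJ)/def2-SVP in the gas phase stands at 21.4 kcal/mol above the complex of the two partners; N1-O9 is 1.59 Å long (bond order 0.80), H9-O5 is 1.46 Å long (0.28), O9-H9 is 1.09 Å long (0.58), O9-O3 is 2.11 Å long (0.18).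

The point at 72% of that stretch is not the path's end: its energy stands 49.7 kcal/mol above the minimum at the product end of the path. The step carries a reaction energy of -28.3 kcal/mol between the minima at the two ends of the path, in electronic energy at B3LYP-D3(BJ)/def2-SVP in the gas phase. The blind forecast that the path would run in one stage holds: the path runs in one stage.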